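`Cc1ccc(C[S:5]C)cc1.C[CH2:8][Cl:1]`

Student: When someone quotes "the barrier" for this step, which number do they mean, and how high is it?

Tutor: Let us begin with the structures. S5 carries a methyl group and a benzyl group, and the ring of that benzyl group bears a methyl group in the para position. C8 carries a methyl group and Cl1. Here is the reaction as drawn: `Cc1ccc(C[S:5]C)cc1.C[CH2:8][Cl:1]>>Cc1ccc(C[S@+:5](C)[CH2:8]C)cc1.[Cl-:1]`. S5-C8 forms and C8-Cl1 breaks, which leaves a positive charge on a sulfur with three carbon groups and a chloride anion.

The step drawn here, read from left to right, is a bimolecular alkylation of a sulfide by an alkyl halide to a sulfonium salt.

Here is what a forecaster reasoned from the structures alone. The forecaster pictured the sulfur lone pair attacking C8 from the side opposite Cl1. It reasoned that the sulfide was only moderately basic and that chloride was a middling leaving group. The forecaster expected the methyl group on C8 to raise the barrier a little. The forecaster assumed that the continuum would favour the polarized transition state over the neutral reactants. The forecaster judged the new sulfur-carbon bond to be weaker than the carbon-chlorine bond it replaced. It expected the separated ions to lie above the neutral reactants even in the continuum.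

Now we need a convention for the energies: unless something else is named, an energy here is an electronic energy at ωB97M-V/def2-TZVP on geometries from B3LYP-D3(BJ)/ma-def2-SVP (with p functions on hydrogen) in a conductor-like polarizable continuum model of acetonitrile, and a barrier is counted from the separated molecules; the geometries were optimised in that medium too.

Start with the bare electronic energy. The calculation assigns the step a barrier of 22.4 kcal/mol in electronic energy above the separated molecules at ωB97M-V/def2-TZVP//B3LYP-D3(BJ)/ma-def2-SVP (with p functions on hydrogen) in a conductor-like polarizable continuum model of acetonitrile. The blind forecast of 28.0 kcal/mol for the barrier in electronic energy above the separated molecules at ωB97M-V/def2-TZVP//B3LYP-D3(BJ)/ma-def2-SVP (with p functions on hydrogen) in a conductor-like polarizable continuum model of acetonitrile was 5.6 kcal/mol too high.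

That is one number for this saddle point, and the others come one kind of energy at a time. Take zero-point energy next: going from electronic energy to electronic energy with zero-point energy at B3LYP-D3(BJ)/ma-def2-SVP (with p functions on hydrogen) in a conductor-like polarizable continuum model of acetonitrile moves the barrier, counted from the separated molecules, by 0.3 kcal/mol, which counts as about the same. Enthalpy is the following kind: going from electronic energy to enthalpy at B3LYP-D3(BJ)/ma-def2-SVP (with p functions on hydrogen) in a conductor-like polarizable continuum model of acetonitrile moves the barrier, counted from the separated molecules, by 0.2 kcal/mol, which counts as about the same.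

Free energy gives a barrier of 32.0 kcal/mol in free energy (harmonic, 1 atm) above the separated molecules at ωB97M-V/def2-TZVP//B3LYP-D3(BJ)/ma-def2-SVP (with p functions on hydrogen) in a conductor-like polarizable continuum model of acetonitrile. Going from electronic energy to free energy (harmonic, 1 atm) at B3LYP-D3(BJ)/ma-def2-SVP (with p functions on hydrogen) in a conductor-like polarizable continuum model of acetonitrile raises the barrier, counted from the separated molecules, by 9.6 kcal/mol.

The low modes are the next choice. The treatment after Grimme gives each vibration an entropy between that of a harmonic oscillator and that of a free rotor, the softer the vibration the closer to the rotor, while zero-point energy and enthalpy stay harmonic. With that treatment the step has a barrier of 33.8 kcal/mol in free energy (low modes after Grimme, 1 atm) above the separated molecules at ωB97M-V/def2-TZVP//B3LYP-D3(BJ)/ma-def2-SVP (with p functions on hydrogen) in a conductor-like polarizable continuum model of acetonitrile.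

The standard state is the last choice to look at. A change of it gives a barrier of 30.1 kcal/mol in free energy (harmonic, 1 M) above the separated molecules at ωB97M-V/def2-TZVP//B3LYP-D3(BJ)/ma-def2-SVP (with p functions on hydrogen) in a conductor-like polarizable continuum model of acetonitrile. With Grimme's treatment in place, the same change gives a barrier of 31.9 kcal/mol in free energy (low modes after Grimme, 1 M) above the separated molecules at ωB97M-V/def2-TZVP//B3LYP-D3(BJ)/ma-def2-SVP (with p functions on hydrogen) in a conductor-like polarizable continuum model of acetonitrile.

Where does the step lead? The calculation finds a reaction energy of -6.3 kcal/mol in electronic energy between the minima at the two ends of the path at ωB97M-V/def2-TZVP//B3LYP-D3(BJ)/ma-def2-SVP (with p functions on hydrogen) in a conductor-like polarizable continuum model of acetonitrile. The geometry method has a reaction energy of -9.9 kcal/mol in electronic energy between the minima at the two ends of the path at B3LYP-D3(BJ)/ma-def2-SVP (with p functions on hydrogen) in a conductor-like polarizable continuum model of acetonitrile. The two sides show a reaction energy of -1.3 kcal/mol in electronic energy between the separate, relaxed molecules of the two sides at ωB97M-V/def2-TZVP//B3LYP-D3(BJ)/ma-def2-SVP (with p functions on hydrogen) in a conductor-like polarizable continuum model of acetonitrile. The blind forecast of 8.0 kcal/mol for the reaction energy in electronic energy between the separate, relaxed molecules of the two sides at ωB97M-V/def2-TZVP//B3LYP-D3(BJ)/ma-def2-SVP (with p functions on hydrogen) in a conductor-like polarizable continuum model of acetonitrile was 9.3 kcal/mol too high.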